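`Cl[C:5]([CH:1]=[CH2:3])=[CH2:8].c1ccc([C:9](c2ccccc2)=[S:7])cc1`

Both reactions join the same thioketone, `S=C(c1ccccc1)c1ccccc1`, to a diene built on the same four-carbon chain, C8, C5, C1 and C3. The reaction of the chloro member is drawn as `Cl[C:5]([CH:1]=[CH2:3])=[CH2:8].c1ccc([C:9](c2ccccc2)=[S:7])cc1>>Cl[C:5]1=[CH:1][CH2:3][C:9](c2ccccc2)(c2ccccc2)[S:7][CH2:8]1`. Two bonds form, C3-C9 and C8-S7. C9-S7 drops to a single bond, as do C3-C1 and C5-C8, and C1-C5 rises to a double bond. The fluoro member takes the diene `C=CC(=C)F` in place of the chlorinated one.

The one change sits on C5, which carries chlorine in one member and fluorine in the other. C5 forms neither of the two new bonds. It is bonded to C8, the atom that gains the bond to S7, and the group therefore stands next to a reacting atom. C3, the other end of the diene, lies beyond C1. What does the exchange of halogen do to the barrier? And what becomes of C8-S7 and C3-C9 at each transition state?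

The barrier comes first. What follows is electronic energy at ωB97M-V/def2-TZVP on geometries from B3LYP-D3(BJ)/def2-SVP in the gas phase, with each barrier counted from the separated molecules, wherever nothing else is named. From the chloro member to the fluoro member the barrier in electronic energy above the separated molecules at ωB97M-V/def2-TZVP//B3LYP-D3(BJ)/def2-SVP in the gas phase goes up by 1.3 kcal/mol, from 16.3 kcal/mol to 17.6 kcal/mol.

The transition states are taken one bond at a time, and by bond order is meant the Wiberg bond order in the IAO basis, at B3LYP-D3(BJ)/def2-SVP. The bond to look at next is C8-S7, which ends on the atom adjacent to C5. In the optimised structures, C8-S7 at the transition state of the fluoro member, 2.31 Å, is longer than that bond at the transition state of the chloro member, 2.27 Å. The other new bond, C3-C9, ends beyond C1, and for this bond C3-C9 at the transition state of the chloro member, 2.47 Å, is longer than that bond at the transition state of the fluoro member, 2.40 Å. Which of the two has come further in each member? At the transition state of the chloro member, C8-S7 is further along than C3-C9, and C8-S7 is further along than C3-C9 at the transition state of the fluoro member. How far have the two bonds come on average? The mean share of their change in bond order that the two forming bonds have made at the transition state of the chloro member, 38%, and that at the transition state of the fluoro member, 38%, are about the same. On the path as a whole, the transition state is early in both members. How evenly do the two bonds change? The synchronicity at the transition state of the fluoro member, 0.77, is larger than that at the transition state of the chloro member, 0.70.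

The step ends at the ring products, `ClC1=CCC(c2ccccc2)(c2ccccc2)SC1` for the chloro member and `FC1=CCC(c2ccccc2)(c2ccccc2)SC1` for the fluoro member. For these two products, the reaction energy in electronic energy between the separate, relaxed molecules of the two sides at ωB97M-V/def2-TZVP//B3LYP-D3(BJ)/def2-SVP in the gas phase for the chloro member, -37.2 kcal/mol, is lower than that for the fluoro member, -35.7 kcal/mol. For comparison, the barrier in electronic energy above the separated molecules at B3LYP-D3(BJ)/def2-SVP in the gas phase for the chloro member, 9.1 kcal/mol, is lower than that for the fluoro member, 11.1 kcal/mol.

Does the C3-C9 distance at the transition state go along with the barrier in this pair?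

In this pair the lower barrier in electronic energy above the separated molecules at ωB97M-V/def2-TZVP//B3LYP-D3(BJ)/def2-SVP in the gas phase goes with the longer C3-C9 distance at the transition state.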